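`Fc1cc(F)cc([CH2:5][OH:6])c1.C[N:2]=[CH2:7]>>Fc1cc(F)cc([CH:5]=[O:6])c1.C[NH:2][CH3:7]`

`CCC[CH2:5][OH:6].C[N:2]=[CH2:7]>>CCC[CH:5]=[O:6].C[NH:2][CH3:7]`

Each of the two reactions drawn here, read from left to right, is an uncatalysed transfer of two hydrogens from an alcohol to an imine.

The 3,5-difluorophenyl member and the propyl member share one partner and one reacting core. The imine is the same molecule in each: C7 is a methylene carbon doubly bonded to N2, and N2 carries a methyl group. The alcohol in each is a primary one: C5 holds H5, a second hydrogen and the oxygen O6, and O6 holds H6. In both reactions two bonds form and two break: H5-C7 and H6-N2 form, while H5-C5 and O6-H6 break. C5-O6 rises to a double bond, and C7-N2 drops to a single bond. The imine becomes dimethylamine in both reactions. The one group that differs sits directly on C5, a reacting atom that gives up H5. In the 3,5-difluorophenyl member this group is a benzene ring joined to C5 through one ring carbon, with fluorine on the two ring positions meta to that carbon. In the propyl member it is an unbranched chain of three carbons, joined to C5 through its terminal carbon. The other product is an aldehyde with C5 as its carbonyl carbon: in the 3,5-difluorophenyl member it keeps the fluorinated ring, and in the propyl member it is butanal.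

The level and the medium stay the same throughout: B3LYP-D3(BJ)/def2-SVP, in the gas phase; the zero of both barriers is the separated molecules; each structure is optimised at B3LYP-D3(BJ)/def2-SVP, and the harmonic frequencies are computed on it at the same level; gaps of 1.0 kcal/mol or less are left uncalled; for the free energies every molecule counts as an ideal gas at 1 atm and 298.15 K; at the saddle point the two molecules move as one: of two molecules' translation and rotation only one molecule's is left, and the free energy counts that loss where the electronic energy does not.

The barriers in electronic energy are 15.4 kcal/mol for the 3,5-difluorophenyl member and 18.2 kcal/mol for the propyl member: the two lie 2.8 kcal/mol apart, and the 3,5-difluorophenyl member has the lower barrier.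

In free energy the barrier is 25.1 kcal/mol for the 3,5-difluorophenyl member and 27.8 kcal/mol for the propyl member; between the two lies a gap of 2.7 kcal/mol, the 3,5-difluorophenyl member being the lower.

The 3,5-difluorophenyl member's barrier moves by +9.7 kcal/mol from electronic energy to free energy, the propyl member's by +9.6 kcal/mol; with its sign, as the propyl member's barrier less the 3,5-difluorophenyl member's, the gap reads +2.8 kcal/mol and then +2.7 kcal/mol: a move of 0.1 kcal/mol.

Over 192 counted pairs, made of 189 reactions of this class, the median size of a barrier's move is 10.4 kcal/mol, that of a gap's move 0.4 kcal/mol; 1.0 kcal/mol or less is the move of eight gaps in ten; of the 103 pairs whose gap is called in electronic energy, the order in free energy is the same in 88, the reverse in none and too close to call in 15; this pair is one of those counted.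

When a further pair of the class is taken up, what the gap is in electronic energy serves as the estimate in free energy, and eight of ten stay within 1.0 kcal/mol of that; the barriers themselves move at least twice as far: 10.4 kcal/mol in the median against 0.4 kcal/mol; the 1.0 kcal/mol comes from the spread of the gaps' moves and says nothing of the error of the harmonic treatment.

The gap of this pair moves by 0.1 kcal/mol, which lies within the 1.0 kcal/mol that covers eight cases of ten; and the order stands: the lower barrier is the 3,5-difluorophenyl member's in electronic energy and in free energy.

How often such an estimate holds was counted on some computed cases of the class; for further cases it may hold less often.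

Outside that comparison, on the same geometries, the more reliable ωB97M-V/def2-TZVP gives electronic barriers of 26.2 kcal/mol for the 3,5-difluorophenyl member and 28.3 kcal/mol for the propyl member.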